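`C/[C:7](=[N:6]/[CH3:5])[CH2:9]C`

The bonds in question are C9-H5, C9-C7 and C5-H5, and you read what happens to them off the reaction as drawn: `C/[C:7](=[N:6]/[CH3:5])[CH2:9]C>>C[CH3:9].C[C-:7]=[N+:6]=[CH2:5]`. The steps of its class are taken from two public data sets and computed anew: those in which the same pattern of bonds between the same elements forms, breaks and changes in order.

What is the starting molecule? It is an open-chain imine, `C[CH2:9]/[C:7](C)=[N:6]\[CH3:5]`. C7 is the imine carbon. It carries a methyl group and an ethyl group, and it has a double bond to N6. C9 is the methylene carbon of that ethyl group, so C9 has two hydrogens and a methyl group besides its bond to C7. N6 carries one substituent beyond the imine carbon: the methyl group whose carbon is C5. H5 is one of the three hydrogens on C5.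

What happens at these atoms? C9-C7 breaks, and the ethyl group leaves C7. C5-H5 breaks as well, and H5 is handed to C9, where C9-H5 forms. You can count that as two bonds broken and one made, all in this one step. The hydrogen comes from the methyl group on nitrogen, and the carbon that takes it is the methylene carbon of the ethyl group. C5 and C7 are both attached to N6, and C9 is attached to C7, so the hydrogen travels between two groups that sit on neighbouring heavy atoms of the chain.

And what comes out? Two molecules: ethane, `CC`, and `[CH2:5]=[N+:6]=[C-:7]C`. In the second, C5-N6 rises to a double bond, so N6 has two double bonds and a formal positive charge. C5 bears two hydrogens, and C7 bears its methyl group and a formal negative charge.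

Barriers from the minimum at the reactant end of the path, in electronic energy, in the gas phase, on geometries optimised at B3LYP-D3(BJ)/def2-SVP. 93.1 kcal/mol at M06-2X/def2-TZVP, 93.6 kcal/mol at ωB97M-V/def2-TZVP: this step's barrier moves by +0.5 kcal/mol between the two. Of its class 79 steps are computed alike: for them that move has a median of +0.4 kcal/mol, and eight of ten lie between -0.1 kcal/mol and +0.8 kcal/mol: this step lies inside that span. A small median move, +0.4 kcal/mol: what counts on a next step of this class computed alike is the allowance, 0.5 kcal/mol around the barrier at M06-2X/def2-TZVP with the median added: it held in eight of ten or more of these steps. On this step itself 93.1 kcal/mol with the median added gives 93.5 kcal/mol, 0.1 kcal/mol from the 93.6 kcal/mol at ωB97M-V/def2-TZVP: within that allowance; without the median added the miss is 0.5 kcal/mol; this step is itself among the 79 steps counted.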